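`[N-:7]=[N+:4]=[O:8].C[C:3](C1CCC1)=[CH2:6]>>C[C@:3]1(C2CCC2)[N:7]=[N:4][O:8][CH2:6]1`

`[N-:7]=[N+:4]=[O:8].CC(C)(C)OC(=O)[C:3](C)=[CH2:6]>>CC(C)(C)OC(=O)[C@@:3]1(C)[N:7]=[N:4][O:8][CH2:6]1`

One class holds both reactions shown: taken from left to right as drawn, either one is a 1,3-dipolar cycloaddition of nitrous oxide to an alkene.

The cyclobutyl member and the tert-butoxycarbonyl member start from the same partner, nitrous oxide, drawn as the chain N7, N4, O8 with a negative formal charge on N7 and a positive one on N4. Each left-hand side also holds an alkene whose double bond joins C3 to the methylene end C6, and C3 carries a methyl group in both. On the right-hand side of each reaction stands one molecule, a five-membered ring running C3, N7, N4, O8, C6, with the formal charges gone. Two bonds are new there: O8-C6 forms and N7-C3 forms. Of the double bonds on the left, O8-N4 drops to a single bond, and C6-C3 drops to a single bond. The group that is changed is the second substituent on C3: it sits directly on an atom whose bonds change, on both sides of the reaction. In the cyclobutyl member it is a four-membered carbon ring joined to C3 through one ring carbon. In the tert-butoxycarbonyl member it is an ester group joined to C3 through its carbonyl carbon, with the tert-butyl group on the ester oxygen.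

Lower means further towards the negative; at 1.0 kcal/mol or less apart, two reaction energies are too close to call; neither the kind of energy nor the level changes: each number is an electronic reaction energy at B3LYP-D3(BJ)/def2-SVP; the same structures, those optimised in the gas phase, are used in both media; one definition serves both members: right-hand side less left-hand side, taken between the separate, relaxed molecules of the two sides.

The cyclobutyl member has a reaction energy of -9.0 kcal/mol in the gas phase, the tert-butoxycarbonyl member one of -4.1 kcal/mol; the two differ by 4.9 kcal/mol, with the cyclobutyl member the lower.

The cyclobutyl member's reaction energy in a conductor-like polarizable continuum model of toluene amounts to -10.2 kcal/mol, the tert-butoxycarbonyl member's to -5.0 kcal/mol: the cyclobutyl member is lower in reaction energy by 5.2 kcal/mol.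

Subtracting the cyclobutyl member's reaction energy from the tert-butoxycarbonyl member's gives the energy of a formal exchange: the tert-butoxycarbonyl member's reaction forwards, the cyclobutyl member's backwards.

As the medium changes, the cyclobutyl member's reaction energy shifts by -1.2 kcal/mol, the tert-butoxycarbonyl member's by -0.9 kcal/mol; with its sign, the difference is +4.9 kcal/mol before and +5.2 kcal/mol after the change, 0.3 kcal/mol apart.

For this class the count runs over 104 pairs, which draw on 119 reactions: the median sizes are 0.9 kcal/mol for the shift of a reaction energy and 0.3 kcal/mol for the change of a difference; in eight pairs out of ten the change stays at 0.6 kcal/mol or less; of 76 pairs with a lower member in the gas phase, that member is still the lower in the conductor-like model of toluene in 68, the other one in none, and the call is too close in 8; this pair is part of that count.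

If a further pair from the class is to be judged, the difference in the gas phase serves as the estimate in the conductor-like model of toluene, to within 0.6 kcal/mol eight times out of ten; the ranking is kept in 68 of 76 ranked pairs; one reaction energy alone shifts by 0.9 kcal/mol in the median, at least double the 0.3 kcal/mol of a difference; the 0.6 kcal/mol reflects how the differences scatter, not how accurate the continuum model is.

Held against that rule, this pair's difference changes by 0.3 kcal/mol, within the rule's 0.6 kcal/mol; the cyclobutyl member stays the lower member, in the gas phase and in the conductor-like model of toluene.

How often such an estimate holds was counted on some computed cases of the class; for further cases it may hold less often.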